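In `FC(F)(F)c1cccc([C@H:5]([CH:4]=[CH2:9])[S:1][C:6]#[N:2])c1>>FC(F)(F)c1cccc(/[CH:5]=[CH:4]/[CH2:9][N:2]=[C:6]=[S:1])c1`, the reacting atom C5 carries a hydrogen, a benzene ring and a vinyl group made up of C4 and C9, and it is drawn as a stereocentre. The benzene ring bears a trifluoromethyl group in the meta position relative to C5. The fourth substituent on C5 is sulfur S1, which is joined to the cyano group of C6 and N2, making the reactant a secondary thiocyanate. At the far end of the vinyl group, C9 is a methylene end with two hydrogens, and C4, next to C5, bears one hydrogen. N2 is the terminal atom of the cyano group and is bonded to C6 alone. In the single step drawn, N2-C9 forms and S1-C5 breaks, and the six atoms S1, C6, N2, C9, C4 and C5 make up the ring of the transition state. C5-C4 rises to a double bond, C4-C9 drops to a single bond, C6-S1 rises to a double bond, and the triple bond N2-C6 becomes a double bond. The product is an isothiocyanate: C5 has lost its stereocentre and stands in a trans double bond, and C9 now bears the nitrogen of the new group.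

Of this reaction's class 35 reactions are computed by us and summarised on a card (the numbers of one class's reactions, counted together); each is, as drawn, a [3,3]-sigmatropic rearrangement of an allylic cyanate or thiocyanate to an isocyanate or isothiocyanate; without exception they start from an allyl thiocyanate; of each the card counts the path that forms the new stereogenic double bond in the (E) form. All energies here are electronic, at ωB97M-V/def2-TZVP//B3LYP-D3(BJ)/def2-SVP in the gas phase, and a barrier is measured from the minimum at the reactant end of the path. The card's barriers have a median of 22.8 kcal/mol; eight of ten lie between 22.5 kcal/mol and 25.4 kcal/mol. As an estimate for a member left out, the median of the others has a mean absolute error of 1.0 kcal/mol; for 74% of the members it lies within two kcal/mol. The card's estimate for this reaction, made without it, comes to 22.8 kcal/mol. The calculation on this reaction itself puts the barrier at 22.6 kcal/mol. This reaction's barrier falls at the lower edge of the span of eight of ten of the card's barriers, within 0.1 kcal/mol of that end. By 0.2 kcal/mol the estimate is too high: a miss smaller than the card's mean error, 1.0 kcal/mol. At the saddle point, in eight of ten of the card's reactions N2-C9 measures between 2.16 Å and 2.25 Å; the card's estimate is 2.24 Å, the calculated length 2.24 Å; in eight of ten of the card's reactions S1-C5 measures between 2.60 Å and 2.69 Å; the card's estimate is 2.65 Å, the calculated length 2.66 Å.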